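The five-membered ring on the left of the arrow carries a carbonyl oxygen on one of its two carbons and a furan on the other, and the furan holds an ethyl ester on its second carbon next to the furan oxygen. The reaction as drawn is `CCOC(=O)c1ccc(-[c:4]2[n:3][s:8][c:1](=O)[o:2]2)o1>>CCOC(=O)c1ccc([C:4]#[N+:3][S-:8])o1.O=[C:1]=[O:2]`. As drawn, from left to right, this step is a loss of carbon dioxide from a 1,3,4-oxathiazol-2-one to a nitrile sulfide.

Now the labels in the starting material. C4 bears the furan and is bonded to N3 and O2. S8 stands between N3 and C1. C1 bears the carbonyl oxygen, which has no label, and is bonded to S8 and O2. The furan oxygen is bonded to the furan carbon that holds C4. None of the atoms of the five-membered ring carries a hydrogen, and the starting material has no formal charges.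

Two bonds break, C4-O2 and S8-C1, and no bond appears between atoms that were apart in the starting material. The product side has two molecules. One is carbon dioxide, with C1 at its centre, doubly bonded to O2 and to the carbonyl oxygen. The other is the nitrile sulfide, in which the furan ester ends in a chain of three atoms: C4 on the furan, N3 joined to it in the triple bond C4-N3, and S8 at the tip with N3 as its one neighbour. N3 has a formal plus charge and S8 a formal minus charge.

The two levels differ in how the energy is computed, not in the structures: the geometries are those of B3LYP-D3(BJ)/def2-SVP; electronic energies in the gas phase are used throughout; reaction energies are differences between the separate, relaxed molecules of the two sides. For this step the calculation gives a reaction energy of 17.3 kcal/mol at M06-2X/def2-TZVP and of 22.0 kcal/mol at ωB97M-V/def2-TZVP: the reaction energy shifts by +4.7 kcal/mol. Within the class, over 261 counted steps, shifts run from +4.4 kcal/mol to +5.0 kcal/mol in eight cases of ten, with a median of +4.7 kcal/mol; this step, one of those counted, lies inside that span. Given a further step of the class, the class's rule gives that step's reaction energy at ωB97M-V/def2-TZVP as the one at M06-2X/def2-TZVP plus 4.7 kcal/mol; 0.3 kcal/mol is the margin, that span's farthest reach from its median; what the margin covers is the shift's spread among the counted steps, not the error of either level. On this step 17.3 kcal/mol plus 4.7 kcal/mol gives 22.0 kcal/mol, which is the value computed at ωB97M-V/def2-TZVP to the tenth.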